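Start with what hangs on the reacting carbons. In the diene `[CH2:3]=[CH:2]/[CH:1]=[CH:4]/Cl` the chlorine sits on C4, one end of the four-carbon chain, while the other end, C3, is a plain methylene. In the alkene `[CH2:6]=[C:5](Cl)C(=O)OC` both the chlorine and the methyl ester group sit on C5, and C6 is again a plain methylene. Two bonds form, C3-C5 and C4-C6. The middle bond C2-C1 rises to a double bond, while C3-C2, C1-C4 and C5-C6 drop to single bonds, and the product `COC(=O)[C@@:5]1(Cl)[CH2:3][CH:2]=[CH:1][C@H:4](Cl)[CH2:6]1` is a cyclohexene. The substituted carbon C5 is thus joined to the bare end of the diene, and the chlorinated carbon C4 to the bare end of the alkene. At the saddle point the reacting atoms form a ring of six atoms, in the exo arrangement.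

How high should the climb be? The forecaster reasoned that chlorine and ester on C5 would make the alkene a willing partner for the diene. It thought that the chlorine on C4 would steer C3 toward C6, so that the orientation drawn here should cost something extra. The forecaster expected the barrier to lie somewhat above that of a bare diene with an activated alkene. For the reaction energy, the forecaster argued that trading two pi bonds for two sigma bonds should release much energy. It expected that release to be trimmed by the loaded new quaternary carbon and by the ester's lost conjugation with its alkene.

Now to the numbers, with the convention set down once: energies are given in electronic energy at ωB97M-V/def2-TZVP//B3LYP-D3(BJ)/def2-SVP in the gas phase, unless something else is named, and a barrier is counted from the separated molecules. For this saddle point the calculation finds a barrier of 18.3 kcal/mol in electronic energy above the separated molecules at ωB97M-V/def2-TZVP//B3LYP-D3(BJ)/def2-SVP in the gas phase. The blind forecast of 22.0 kcal/mol for the barrier in electronic energy above the separated molecules at ωB97M-V/def2-TZVP//B3LYP-D3(BJ)/def2-SVP in the gas phase was 3.7 kcal/mol too high. The energy of the finished ring comes next: the blind forecast of -36.0 kcal/mol for the reaction energy in electronic energy between the separate, relaxed molecules of the two sides at ωB97M-V/def2-TZVP//B3LYP-D3(BJ)/def2-SVP in the gas phase was 13.7 kcal/mol too high.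

The starting point of the count is a choice. The two partners also form a complex, and from that zero the same saddle point has a barrier of 20.7 kcal/mol in electronic energy above the complex of the two partners at ωB97M-V/def2-TZVP//B3LYP-D3(BJ)/def2-SVP in the gas phase.

The level of theory is the next choice. On fixed geometries, the barrier in electronic energy above the separated molecules in the gas phase, always with the saddle point and the minima on both sides as optimised at B3LYP-D3(BJ)/def2-SVP, comes to 11.6 kcal/mol at B3LYP-D3(BJ)/def2-SVP, 15.7 kcal/mol at B3LYP-D3(BJ)/def2-TZVP, 10.0 kcal/mol at PBE0-D3(BJ)/def2-SVP and 18.3 kcal/mol at ωB97M-V/def2-TZVP. Against the geometry's own level, going from B3LYP-D3(BJ)/def2-SVP to B3LYP-D3(BJ)/def2-TZVP//B3LYP-D3(BJ)/def2-SVP, in electronic energy in the gas phase, raises the barrier, counted from the separated molecules, by 4.0 kcal/mol. With the other functional, going from B3LYP-D3(BJ)/def2-SVP to PBE0-D3(BJ)/def2-SVP//B3LYP-D3(BJ)/def2-SVP, in electronic energy in the gas phase, lowers the barrier, counted from the separated molecules, by 1.7 kcal/mol.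

Solvent models come at the end. For acetonitrile, going from the gas phase to the SMD (solvation model based on density) continuum model of acetonitrile at B3LYP-D3(BJ)/def2-SVP, in electronic energy, moves the barrier, counted from the separated molecules, by 0.3 kcal/mol, which counts as about the same. For toluene, going from the gas phase to the SMD (solvation model based on density) continuum model of toluene at B3LYP-D3(BJ)/def2-SVP, in electronic energy, moves the barrier, counted from the separated molecules, by 0.1 kcal/mol, which counts as about the same.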